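Start with what sits at the reacting atoms in the reaction as drawn: `Cl[C:4]1=[CH:3]C[CH:6]=[CH:7]1.c1ccc([C:1](c2ccccc2)=[S:9])cc1>>Cl[C:4]1=[CH:7][C@H:6]2C[C@@H:3]1[C:1](c1ccccc1)(c1ccccc1)[S:9]2`. As drawn, from left to right, this step is a hetero-Diels-Alder reaction of a diene with a thiocarbonyl compound. The thiocarbonyl partner is thiobenzophenone: C1 carries two phenyl rings and a double bond to the sulfur S9, and S9 carries nothing else. The other partner is a cyclopentadiene with one chlorine on it. Its five-membered ring holds the double bonds C3-C4 and C7-C6, linked by the single bond C4-C7, and a methylene group closes the ring between C3 and C6. The chlorine stands on C4, an inner carbon of the diene, directly next to the end carbon C3. The other inner carbon, C7, has a hydrogen, as do the end carbons C3 and C6, and each end carbon has the methylene group as a neighbour. Two bonds form: C3-C1, from the diene end beside the chlorine to the carbon with the phenyl rings, and C6-S9, from the other diene end to sulfur. The bond C1-S9 drops to a single bond. Within the diene, C3-C4 and C7-C6 each drop to a single bond, and C4-C7 rises to a double bond. The new six-membered ring runs C1, C3, C4, C7, C6, S9, and the methylene group bridges it, with C3 and C6 as the bridgehead carbons. C1 is now a saturated carbon bearing two phenyl rings, S9 and C3, and the chlorine stands on the new double bond. Electronic energies in the gas phase, barriers from the separated molecules; both levels on geometries from B3LYP-D3(BJ)/def2-SVP. This step's barrier reads 4.1 kcal/mol at B3LYP-D3(BJ)/def2-SVP and 8.6 kcal/mol at B3LYP-D3(BJ)/def2-TZVP, a move by +4.5 kcal/mol. Computed alike, 148 steps of its class show a median move of +3.6 kcal/mol; between +2.6 kcal/mol and +4.5 kcal/mol fall eight of ten moves: this step lies at the upper edge of that span. The class's median added to the barrier at B3LYP-D3(BJ)/def2-SVP estimates the barrier at B3LYP-D3(BJ)/def2-TZVP for a next step computed alike, 1.0 kcal/mol being the allowance: eight of ten or more of the steps counted came within the allowance. Before anything is added, this step's two barriers stand 4.5 kcal/mol apart; the sum with the median is 7.7 kcal/mol, 0.9 kcal/mol the distance left: within the allowance. This step is itself among the 148 steps counted.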